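Two methyl groups and a trifluoromethyl group sit on the reacting atoms of `C/[CH:7]=[N+:4](/C)[O-:9].FC(F)(F)[N:8]=[CH2:1]>>C[C@H:7]1[N:4](C)[O:9][N:8](C(F)(F)F)[CH2:1]1`. As drawn, from left to right, this step is a 1,3-dipolar cycloaddition of a nitrone to an imine. This way round is one of two ways in which these two partners could add; calculation alone does not settle which way such partners take in an experiment. In the nitrone, C7 carries a methyl group and one hydrogen and is double-bonded to N4. N4 carries the second methyl group and a formal positive charge, and its other neighbour, O9, carries a formal negative charge. In the imine, C1 is a methylene end, double-bonded to N8. N8 carries the trifluoromethyl group, whose carbon, with its three fluorines, is bonded directly to that nitrogen. Two bonds form. C7-C1 forms between the two carbon ends, and O9-N8 forms between the nitrone oxygen and the imine nitrogen. C7-N4 drops to a single bond, and C1-N8 drops to a single bond. The product is a five-membered ring that runs C7, N4, O9, N8, C1, with O9 between the two nitrogens. It has no formal charge on N4 or O9, and C7 is a stereocentre as drawn. All barriers rest on electronic energies from B3LYP-D3(BJ)/def2-SVP; every structure stays as optimised in the gas phase; a solvent model changes the energy alone; as its zero a barrier has the separated molecules. This step has a barrier of 10.0 kcal/mol in the gas phase and one of 9.8 kcal/mol in a conductor-like polarizable continuum model of toluene: a change of -0.2 kcal/mol. In the class as counted, 63 steps, the shift of the barrier has +1.9 kcal/mol as its median and +1.2 kcal/mol to +2.5 kcal/mol as the span of eight in ten; this step does not belong to those counted and lies below that span; like most steps that carry a note of their own, this step was left out of the count. With a further step of the class in view, the barrier in the conductor-like model of toluene is estimated as the one in the gas phase plus 1.9 kcal/mol, plus or minus 0.7 kcal/mol (so far does the span reach from its median); what the margin covers is the shift's spread among the counted steps, not a model's error. Carried out on this step, the rule gives 10.0 kcal/mol plus 1.9 kcal/mol, that is 11.9 kcal/mol; in the conductor-like model of toluene the calculation finds 9.8 kcal/mol, so that 2.1 kcal/mol lies between the two, outside the margin; had nothing been added, only 0.2 kcal/mol would lie between the two: this step is served better without the rule.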